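Let us start where the forecaster started, at this same board. It saw the structures, the bonds that change, the level of theory, the medium and what was asked. It saw no number of the calculation. We write the step down as it stood in front of that reader: `C[C@@H:4]1[CH:2]=[C:6](c2ccccc2F)[CH2:9][C:8](=O)[O:7]1>>C/[CH:4]=[CH:2]/[C:6](c1ccccc1F)=[CH2:9].O=[C:8]=[O:7]`.

Let us walk around the left side once with the marker, reading only what is drawn. The ring that holds the ester group has six members. O7 is joined to C4, which bears the methyl group, and to C8, the carbonyl carbon. C8 is joined to the methylene carbon C9, and C9 is joined to C6. C6 bears the fluorophenyl group and carries the ring double bond to C2, and C2 closes the ring at C4. On the right side we find carbon dioxide, built from C8, O7 and the carbonyl oxygen, and a diene that runs along C4, C2, C6 and C9. Two bonds break: C9-C8 and C4-O7. As drawn, C2-C4 rises to a double bond, C9-C6 rises to a double bond, C6-C2 drops to a single bond, and O7-C8 rises to a double bond.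

The step drawn here, read from left to right, is a retro-hetero-Diels-Alder loss of carbon dioxide from a 3,6-dihydro-2-pyranone to a diene.

Now let us follow the forecaster's thinking from these drawings. The forecaster argued that the two sigma bonds must stretch before the new pi bonds and the second carbonyl of carbon dioxide pay back the cost. It thought the substituents should make the step somewhat easier than in the bare lactone. The fluorophenyl group on C6 should help, since the developing diene would conjugate with that ring. The methyl group on C4 was thought to help the carbon-oxygen bond break. The forecaster reasoned that the lost sigma bonds would be compensated by the diene conjugation and the strong new carbonyl, so the saddle point should sit midway along the path. Both breaking bonds should be stretched there, with C9-C8 expected at a longer distance than C4-O7.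

Now we turn to the calculation, beginning with the geometry. The optimised reactant has a C9-C8 distance of 1.52 Å at the reactant end of the path and a C4-O7 distance of 1.44 Å. At the saddle point we write down a C9-C8 distance of 1.69 Å at the transition state. The forecast of 2.25 Å for C9-C8 is 0.56 Å longer than the calculated value. For the carbon-oxygen bond the structure shows a C4-O7 distance of 2.26 Å. The forecast of 2.05 Å for C4-O7 is 0.21 Å shorter than the calculated value.

Distances are one view of the saddle point, and the electrons give us another. The charges are IAO charges and the bond orders are of Wiberg's kind, in the IAO basis, at B3LYP-D3(BJ)/def2-SVP. The bond order of C9-C8 at the transition state, 0.70, is larger than that of C4-O7, 0.24. Measured against the two ends of the path, C9-C8 has made 27% of its change in bond order at the transition state, and C4-O7 has made 74% of its change in bond order. On average the two breaking bonds stand at 50% of their change in bond order. On the position along the path, the blind forecast that the transition state would be central holds: the saddle point is central.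

Let us look at the sequence as well. Along the path the bonds change in one stage, and along the path C9-C8 lags behind C4-O7. The carbons of the coming diene show a C9-C6 bond order of 1.19 at the transition state, a C2-C4 bond order of 1.46 and a C6-C2 bond order of 1.39. In the unit that leaves as carbon dioxide, the structure has an O7-C8 bond order of 1.48.

We can also put charges on the board, each atom beside its value in the reactant. The ring oxygen carries -0.34 e on O7 at the reactant end of the path and -0.48 e on O7 at the transition state. Its partner in the breaking bond carries 0.10 e on C4 at the reactant end of the path and 0.06 e on C4 at the transition state. The carbonyl carbon carries 0.52 e on C8 at the reactant end of the path and 0.53 e on C8 at the transition state. The methylene carbon carries -0.31 e on C9 at the reactant end of the path and -0.31 e on C9 at the transition state.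

One item is still open on the board, and that is the height of the pass. Unless something else is named, an energy here is an electronic energy at ωB97M-V/def2-TZVP on geometries from B3LYP-D3(BJ)/def2-SVP in the gas phase, and a barrier is counted from the minimum at the reactant end of the path. The step has to clear a 37.7 kcal/mol barrier in electronic energy above the minimum at the reactant end of the path at ωB97M-V/def2-TZVP//B3LYP-D3(BJ)/def2-SVP in the gas phase. The blind forecast of 38.0 kcal/mol for the barrier in electronic energy above the minimum at the reactant end of the path at ωB97M-V/def2-TZVP//B3LYP-D3(BJ)/def2-SVP in the gas phase lies 0.3 kcal/mol over the calculated value and counts as a hit.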